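What happens, bond by bond, in the step `CO[C:8]#[CH:7].C[S:5][OH:4]>>CO[C:8](=[CH2:7])[S@@:5](C)=[O:4]`, and how high is its barrier?

In the alkyne `CO[C:8]#[CH:7]`, C8 carries the methoxy group and C7 carries a hydrogen. In the other reactant, `C[S:5][OH:4]`, S5 carries a methyl group and is joined to O4, and O4 carries H4. Three bonds are drawn as changing: C7-H4 and C8-S5 form, and O4-H4 breaks.

The step drawn here, read from left to right, is a syn addition of a sulfenic acid to an alkyne over five centres, giving the vinyl sulfoxide.

From the structures alone, the forecaster pictured S5 bonding to C8 in one cyclic motion with H4 passing from O4 to C7. That motion should run through a single transition state in one continuous stage. The forecaster reasoned that a lone pair of the methoxy oxygen should feed the triple bond and lower the barrier. It expected the new sulfur-oxygen double bond to make the step strongly exothermic. A step of that kind should have its transition state early on the path. The forecaster inferred the height of the barrier from these two features. It expected C8-S5 to change first, with sulfur building its bond and polarizing the alkyne further. H4 would be the lighter motion and should complete its crossing from O4 to C7 later.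

Now follow the reaction from the reactant end. For the energies, barriers are counted from the complex of the two partners; unless something else is named they are given in electronic energy, in the gas phase, at B3LYP-D3(BJ)/def2-SVP. For the bonds, the bond orders are of Wiberg's kind, in the IAO basis and the charges are IAO charges.

The atoms to watch are H4, S5, C7 and C8. 1% into the stretch of the path in which the bonds change, the electronic energy at B3LYP-D3(BJ)/def2-SVP in the gas phase stands at 5.5 kcal/mol above the complex of the two partners; C7-H4 is 1.88 Å long (bond order 0.08), C8-S5 is 2.83 Å long (0.06), O4-H4 is 0.99 Å long (0.78).

Where does the transition state lie? The transition state comes at 47% of the stretch of the path in which the bonds change.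

Turn now to C7-H4, C8-S5 and O4-H4 at that saddle point. 47% into the stretch of the path in which the bonds change, the electronic energy at B3LYP-D3(BJ)/def2-SVP in the gas phase stands at 13.4 kcal/mol above the complex of the two partners; C7-H4 is 1.47 Å long (bond order 0.35), C8-S5 is 2.40 Å long (0.35), O4-H4 is 1.14 Å long (0.53). The blind forecast that the transition state would be early holds: the three forming and breaking bonds have made 38% of their change in bond order at the transition state, on average: by that measure (under 40% early, over 60% late) it is early; where it lies on the way, in per cent of the stretch, is another measure.

How high is the barrier? The calculation gives a 15.8 kcal/mol barrier in electronic energy above the complex of the two partners at ωB97M-V/def2-TZVP//B3LYP-D3(BJ)/def2-SVP in the gas phase. The path itself has a 13.4 kcal/mol barrier in electronic energy above the complex of the two partners at B3LYP-D3(BJ)/def2-SVP in the gas phase. The blind forecast of 18.0 kcal/mol for the barrier in electronic energy above the complex of the two partners at B3LYP-D3(BJ)/def2-SVP in the gas phase lies 4.6 kcal/mol over the calculated value.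

Do O4-H4 and C7-H4 change together or one after the other? Along the path O4-H4 and C7-H4 change together. On the matter of sequence, the blind forecast that C8-S5 would change before C7-H4 along the path stays open: the calculation does not settle it. The forecast that the path would run in one stage holds: the path has a single stage.

At 47% of the stretch of the path in which the bonds change the path is not yet at its end: the energy there lies 34.7 kcal/mol above the minimum at the product end of the path. The step has a reaction energy of -21.3 kcal/mol in electronic energy between the minima at the two ends of the path at B3LYP-D3(BJ)/def2-SVP in the gas phase. Oxidised sulfur needs a larger basis than def2-SVP. This step's reaction energy is better taken from ωB97M-V/def2-TZVP, which on the same geometries gives -29.9 kcal/mol.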